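How does this ether rearrange, and how high is the barrier it has to cross?

Begin with the bonds to make and to break, which you can read straight off the drawing `N#CC[C:1]#[C:2][CH2:9][O:7][CH:8]=[CH2:5]>>N#CC[C:1]([CH2:5][CH:8]=[O:7])=[C:2]=[CH2:9]`: C1-C5 forms and O7-C9 breaks. Every other change in this step is a change of bond order.

Now walk along the reactant. Start at the cyano group, which hangs on a methylene carbon, and that methylene carbon is attached to C1. C1 is joined by a triple bond to C2. C2 is bonded to the methylene carbon C9, C9 to the ether oxygen O7, O7 to C8, and C8 by a double bond to the terminal methylene carbon C5. That chain has C1 at one end and C5 at the other, and these two ends are the carbons that become bonded. At the saddle point the reacting atoms form a ring of six atoms: C1, C2, C9, O7, C8 and C5.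

Next, follow the electrons around that ring. In the same step C8-O7 rises to a double bond, and C5-C8 drops to a single bond, so the vinyl end of the ether becomes an aldehyde, with O7 bonded to C8 alone. On the other side, C2-C1 drops to a double bond and C9-C2 rises to a double bond, so the triple bond gives way to an allene with C2 at its centre and C9 as its terminal methylene. C1 ends up carrying three things: the cyanomethyl group, the double bond to C2, and C5, which links it to the aldehyde carbon C8.

Check the count of multiple bonds on each side. The reactant has the cyano triple bond, one carbon-carbon triple bond and one carbon-carbon double bond, while the product has the cyano triple bond and three double bonds. Both sides hold the same atoms, and neither bears a formal charge.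

So what does this reorganisation cost?

No structure was relaxed in a solvent: each number there rests on single points at the gas-phase geometries and is set against the gas phase; energies are electronic, at B3LYP-D3(BJ)/def2-SVP, the barrier counted from the minimum at the reactant end of the path; 0.5 kcal/mol or less counts as about the same. The calculation gives this rearrangement a barrier of 27.3 kcal/mol in the gas phase. The conductor-like model raises the barrier by 0.5 kcal/mol in acetonitrile and raises it by 0.3 kcal/mol in toluene: both count as about the same as in the gas phase. SMD raises the barrier by 0.4 kcal/mol in acetonitrile and raises it by 0.1 kcal/mol in toluene: both count as about the same as in the gas phase. The conductor-like model and SMD lie within 0.5 kcal/mol of each other in the barrier, for each solvent. The charges are IAO charges. The labelled atoms as drawn are the alkyne carbons C1 and C2, the ether methylene carbon C9, the ether oxygen O7 and the vinyl carbons C8 and C5; at them C1-C5 forms, O7-C9 breaks, C8-O7 and C9-C2 rise to double bonds, C5-C8 drops to a single bond and C2-C1 drops to a double bond. Signs aside, the labelled atoms bear 0.16 e more charge at the transition state than at the reactant end of the path. Of every 100 steps computed alike whose labelled atoms bear over 0.10 e more charge, signs aside, at the transition state, acetonitrile in the conductor-like model lowers the barrier in 64, leaves it about the same in 20 and raises it in 16: this step is one of the 20 with about the same barrier; in SMD acetonitrile leaves this step's barrier about the same.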